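In `CC(=O)OC[C:7]#[C:8][CH2:3][O:4][S:5]c1ccccc1>>CC(=O)OC[C:7](=[C:8]=[CH2:3])[S@@:5](c1ccccc1)=[O:4]` the bond to be made is C7-S5 and the bond to be broken is C3-O4. As drawn, from left to right, this step is a [2,3]-sigmatropic rearrangement of a propargylic sulfenate to an allenyl sulfoxide. The reactant is an internal alkyne: its triple bond joins C7 and C8, and neither carbon bears hydrogen. C7 carries a methylene group bonded to the single-bonded oxygen of an acetate ester. C8 carries C3, a methylene carbon tied through O4 to S5. S5 is divalent in the reactant, with one bond to O4 and the other to a phenyl ring. C7 and S5 are not bonded in the reactant; C8, C3 and O4 separate them along the chain. At the saddle point the reacting atoms C7, C8, C3, O4 and S5 form a ring of five atoms. In the product C7-C8 drops to a double bond, C8-C3 rises to a double bond and O4-S5 rises to a double bond. C8 is now the middle carbon of an allene, with C3 as its methylene end and C7 as its substituted end, which bears the sulfur and the ester-carrying methylene group. O4 is bonded to sulfur alone. S5 carries three groups, the phenyl ring, O4 and C7, and is a stereocentre as drawn. On geometries from B3LYP-D3(BJ)/def2-SVP throughout: electronic energies in the gas phase, with barriers from the reactant at its lowest located minimum. From M06-2X/def2-TZVP to ωB97M-V/def2-TZVP this step's barrier goes from 22.0 kcal/mol to 20.4 kcal/mol: by -1.6 kcal/mol. The 138 steps of its class computed alike show -1.9 kcal/mol in the median for that change, eight of ten between -2.5 kcal/mol and -1.2 kcal/mol: this step lies inside that span. For a next step computed alike expect the barrier at ωB97M-V/def2-TZVP within 0.7 kcal/mol of its barrier at M06-2X/def2-TZVP plus the class's median: in the class itself that held for eight of ten or more of the steps. The bare distance between this step's two barriers is 1.6 kcal/mol; after the median is added the sum, 20.1 kcal/mol, stands 0.3 kcal/mol away, within the allowance. The 138 steps counted include this step.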